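`N#C[C:6]#[N+:4][O-:8].C/[CH:2]=[CH:5]\C#N`

The bonds of this step change in a ring of five atoms: C6, N4 and O8 from one molecule, C2 and C5 from the other. The molecule that supplies three of these atoms is `N#C[C:6]#[N+:4][O-:8]`. Its reacting portion runs from C6 through N4 to O8. C6 is triple-bonded to N4, N4 carries a positive formal charge, and O8, attached to N4 alone, carries a negative formal charge. C6 has one further substituent, a cyano group, and bears no hydrogen.

The partner, `C/[CH:2]=[CH:5]\C#N`, has a carbon-carbon double bond between C2 and C5, and each of these two carbons bears one hydrogen. C2 also bears a methyl group and C5 a cyano group, and these two groups are drawn on the same side of the double bond.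

In this step C6-C2 forms at one end of the growing ring and O8-C5 forms at the other. In the same step C6-N4 drops to a double bond and C2-C5 drops to a single bond. O8 stays attached to N4.

The product, `C[C@@H:2]1[C:6](C#N)=[N:4][O:8][C@@H:5]1C#N`, is a five-membered ring with no formal charges, running from C2 to C6, N4, O8 and C5 and back to C2. Its ring holds three carbons, one nitrogen and one oxygen, and its one double bond joins C6 to N4. The cyano group of the three-atom partner ends up on C6. The methyl group and a hydrogen stand on C2, between C6 and C5. The second cyano group and a hydrogen stand on C5, the ring carbon attached to O8. C2 and C5 are adjacent stereocentres, each drawn with a defined configuration.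

For this reaction's class there is a card, counted over 43 reactions that we computed ourselves; as drawn, each is a 1,3-dipolar cycloaddition of a nitrile oxide to an alkene, and each has a path that joins its two ends; all of them pair a nitrile oxide with a (Z)-1,2-disubstituted alkene, and vary in the group on the nitrile oxide's carbon and in the (Z) group across the double bond from the methyl group. A barrier counts from the separated molecules; all energies are electronic, at ωB97M-V/def2-TZVP//B3LYP-D3(BJ)/def2-SVP in the gas phase. From 7.0 kcal/mol to 14.9 kcal/mol run the middle eight tenths of the card's barriers; the median of all is 10.3 kcal/mol. With each member left out in turn, the median of the others misses its barrier by 2.7 kcal/mol on the mean and comes within two kcal/mol for 37% of them. The card's estimate for this reaction, made without it, comes to 10.2 kcal/mol. The barrier from the calculation itself is 15.7 kcal/mol. This barrier lies over the upper end of the span in which eight of ten of the card's barriers lie. The estimate is 5.5 kcal/mol too low; this miss is larger than the card's mean error, 2.7 kcal/mol. At the saddle point, for C6-C2 the card's middle eight tenths run from 2.18 Å to 2.34 Å, the card's estimate is 2.25 Å, the calculated length 2.15 Å; for O8-C5 the card's middle eight tenths run from 2.32 Å to 2.65 Å, the card's estimate is 2.48 Å, the calculated length 2.40 Å. Judged by how far the bond changes have come, the transition state is early.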